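Student: How high is the barrier of this rearrangement, and how does the answer depend on the level at which it is evaluated?

Tutor: Let us start from the reactant `C[N:3]([CH2:8][CH:1]=[CH2:9])[C:4](CC#N)=[CH2:5]`. The nitrogen N3 carries three groups: a methyl group, an allyl group that begins at the methylene C8 and runs through C1 to the terminal methylene C9, and the carbon C4. C4 is doubly bonded to the terminal methylene C5 and also bears a cyanomethyl group. Two double bonds are thus linked through N3, and the chain C5, C4, N3, C8, C1, C9 has two methylene ends, C5 and C9.

Now look at the product `C/[N:3]=[C:4](\CC#N)[CH2:5][CH2:9][CH:1]=[CH2:8]`. C5-C9 forms, and N3-C8 breaks. C4-N3 rises to a double bond, while C5-C4 drops to a single bond. In the allyl part, C8-C1 rises to a double bond and C1-C9 drops to a single bond. The methyl group stays on N3 and the cyanomethyl group stays on C4 throughout. At the saddle point the reacting atoms form a ring of six atoms, in a boat shape. The saddle point and the minima on both sides were optimised at B3LYP-D3(BJ)/def2-SVP in the gas phase; every other level is a single point on those geometries.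

What stays open are three questions. How high is the barrier at the geometry's own level? What does each of the other levels give for it? And what do the levels give for the reaction energy?

One convention comes before any energy: unless something else is named, an energy here is an electronic energy at B3LYP-D3(BJ)/def2-SVP in the gas phase, and a barrier is counted from the reactant at its lowest located minimum.

As for the climb to the boat saddle point, the barrier in electronic energy above the reactant at its lowest located minimum in the gas phase, always with the saddle point and the minima on both sides as optimised at B3LYP-D3(BJ)/def2-SVP, comes to 35.9 kcal/mol at B3LYP-D3(BJ)/def2-SVP, 36.2 kcal/mol at B3LYP/6-31G(d), 34.9 kcal/mol at B3LYP-D3(BJ)/def2-TZVP, 43.0 kcal/mol at ωB97X-D/def2-SVP and 41.9 kcal/mol at ωB97X-D/def2-TZVP.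

The reaction energies come next, in the same order of levels. At the geometry's own level the rearrangement has a reaction energy in electronic energy between the separate, relaxed molecules of the two sides at B3LYP-D3(BJ)/def2-SVP in the gas phase that comes to -5.8 kcal/mol. The next single point yields a reaction energy in electronic energy between the separate, relaxed molecules of the two sides at B3LYP/6-31G(d)//B3LYP-D3(BJ)/def2-SVP in the gas phase that comes to -8.5 kcal/mol. Then comes a reaction energy in electronic energy between the separate, relaxed molecules of the two sides at B3LYP-D3(BJ)/def2-TZVP//B3LYP-D3(BJ)/def2-SVP in the gas phase that comes to -6.7 kcal/mol. With the other functional, the calculation finds a reaction energy in electronic energy between the separate, relaxed molecules of the two sides at ωB97X-D/def2-SVP//B3LYP-D3(BJ)/def2-SVP in the gas phase that comes to -6.2 kcal/mol. The remaining level has a reaction energy in electronic energy between the separate, relaxed molecules of the two sides at ωB97X-D/def2-TZVP//B3LYP-D3(BJ)/def2-SVP in the gas phase that comes to -7.3 kcal/mol.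

Now the shifts of the barrier against the geometry's own level, once again level by level. Set against B3LYP-D3(BJ)/def2-SVP, B3LYP/6-31G(d)//B3LYP-D3(BJ)/def2-SVP moves the barrier, counted from the reactant at its lowest located minimum, by 0.3 kcal/mol, which counts as about the same, both in electronic energy in the gas phase. Set against B3LYP-D3(BJ)/def2-SVP, B3LYP-D3(BJ)/def2-TZVP//B3LYP-D3(BJ)/def2-SVP lowers the barrier, counted from the reactant at its lowest located minimum, by 1.1 kcal/mol, both in electronic energy in the gas phase. Set against B3LYP-D3(BJ)/def2-SVP, ωB97X-D/def2-SVP//B3LYP-D3(BJ)/def2-SVP raises the barrier, counted from the reactant at its lowest located minimum, by 7.1 kcal/mol, both in electronic energy in the gas phase. Set against B3LYP-D3(BJ)/def2-SVP, ωB97X-D/def2-TZVP//B3LYP-D3(BJ)/def2-SVP raises the barrier, counted from the reactant at its lowest located minimum, by 5.9 kcal/mol, both in electronic energy in the gas phase.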